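`COC(=O)C[S@@:2](=O)[O:1][CH2:9][CH:3]=[CH2:6]`

In the starting sulfinate, sulfur S2 carries three groups: a terminal oxygen, a methylene bonded to the carbonyl carbon of the methyl ester, and O1, which links sulfur to the allyl chain. That chain runs from O1 through the methylene carbon C9 and the methine carbon C3 to the terminal alkene carbon C6; C9 and C6 each bear two hydrogens, and C3 bears one. The reaction as drawn is `COC(=O)C[S@@:2](=O)[O:1][CH2:9][CH:3]=[CH2:6]>>COC(=O)C[S@:2](=O)([CH2:6][CH:3]=[CH2:9])=[O:1]`. As drawn, from left to right, this step is a [2,3] rearrangement of an allyl sulfinate to an allyl sulfone. The bond C9-O1 breaks and a new bond C6-S2 forms, so the allyl chain is detached from oxygen and attached to sulfur through its other end. C6-C3 drops to a single bond, C3-C9 rises to a double bond, and O1-S2 rises to a double bond. At the saddle point the reacting atoms S2, O1, C9, C3 and C6 form a ring of five atoms. In the product, a sulfone, S2 bears two doubly bonded oxygens and C6, and C9 is the terminal methylene of the alkene. B3LYP-D3(BJ)/def2-SVP, gas phase, for energies, geometries and harmonic frequencies alike; in this class one molecule passes through the saddle point, and both barriers count from the reactant at its lowest located minimum. The energy that vibrations keep at absolute zero, the zero-point energy, differs between starting point and saddle point: that difference is added to the electronic barrier. With zero-point energy the barrier of this step reads 34.3 kcal/mol, in electronic energy 35.4 kcal/mol: they differ by the correction, -1.1 kcal/mol. Among 48 steps of this class the correction runs from -1.4 kcal/mol to -0.9 kcal/mol in four cases of five, with -1.1 kcal/mol as its median; the step told here lies inside that range. A margin of 0.3 kcal/mol around the electronic barrier less 1.1 kcal/mol took in at least four in five of these steps: keep it for a further step. Checked on this step itself: 34.3 kcal/mol from the rule, 34.3 kcal/mol from the calculation, a distance of 0.0 kcal/mol, inside the margin.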